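How high is the barrier of `CC(C)(C)[N+:1](=[CH2:8])[O-:9].C[Se][CH:6]=[CH2:5]>>C[Se][C@H:6]1[O:9][N:1](C(C)(C)C)[CH2:8][CH2:5]1`, and how far does that number differ from one level of theory to another?

Let us start with the bonds. Two have to be made: C8-C5 and O9-C6. C8-N1 drops to a single bond, and C5-C6 drops to a single bond. The tert-butyl group stays on N1 and the methylseleno group stays on C6. In the product, C6, O9, N1, C8 and C5 make a five-membered ring.

The step drawn here, read from left to right, is a 1,3-dipolar cycloaddition of a nitrone to an alkene.

The saddle point here is endo, and at that point the reacting atoms form a ring of five atoms. It and the minima on both sides were optimised at B3LYP-D3(BJ)/def2-SVP. Every other level is a single point on those geometries. So there are three questions to take in turn. How high is the saddle point at the geometry's own level? What does each other level give? How far does each stand from the geometry's own level?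

The setting, unless another is named: electronic energy, B3LYP-D3(BJ)/def2-SVP, the gas phase, with a barrier measured from the separated molecules. Computed in this setting, the step has a 6.5 kcal/mol barrier at B3LYP-D3(BJ)/def2-SVP in the gas phase, in electronic energy, above the separated molecules.

The single points begin with a 15.3 kcal/mol barrier at B3LYP/6-31G(d)//B3LYP-D3(BJ)/def2-SVP in the gas phase, in electronic energy, above the separated molecules. Next stands a 15.9 kcal/mol barrier at B3LYP/def2-SVP//B3LYP-D3(BJ)/def2-SVP in the gas phase, in electronic energy, above the separated molecules. The calculation then yields an 11.6 kcal/mol barrier at B3LYP-D3(BJ)/def2-TZVP//B3LYP-D3(BJ)/def2-SVP in the gas phase, in electronic energy, above the separated molecules. Another functional brings a 5.4 kcal/mol barrier at PBE0-D3(BJ)/def2-SVP//B3LYP-D3(BJ)/def2-SVP in the gas phase, in electronic energy, above the separated molecules. The remaining level returns a 13.9 kcal/mol barrier at ωB97X-D/def2-TZVP//B3LYP-D3(BJ)/def2-SVP in the gas phase, in electronic energy, above the separated molecules.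

Now the reaction energies, taken in the same order. The geometry's own level gives a reaction energy of -31.4 kcal/mol at B3LYP-D3(BJ)/def2-SVP in the gas phase, in electronic energy, between the separate, relaxed molecules of the two sides. The single points begin with a reaction energy of -28.0 kcal/mol at B3LYP/6-31G(d)//B3LYP-D3(BJ)/def2-SVP in the gas phase, in electronic energy, between the separate, relaxed molecules of the two sides. Next stands a reaction energy of -25.1 kcal/mol at B3LYP/def2-SVP//B3LYP-D3(BJ)/def2-SVP in the gas phase, in electronic energy, between the separate, relaxed molecules of the two sides. Then comes a reaction energy of -25.2 kcal/mol at B3LYP-D3(BJ)/def2-TZVP//B3LYP-D3(BJ)/def2-SVP in the gas phase, in electronic energy, between the separate, relaxed molecules of the two sides. Another functional brings a reaction energy of -38.3 kcal/mol at PBE0-D3(BJ)/def2-SVP//B3LYP-D3(BJ)/def2-SVP in the gas phase, in electronic energy, between the separate, relaxed molecules of the two sides. The remaining level returns a reaction energy of -31.7 kcal/mol at ωB97X-D/def2-TZVP//B3LYP-D3(BJ)/def2-SVP in the gas phase, in electronic energy, between the separate, relaxed molecules of the two sides.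

That leaves the distances between the barriers, again level by level. To begin the series, set against B3LYP-D3(BJ)/def2-SVP, B3LYP/6-31G(d)//B3LYP-D3(BJ)/def2-SVP raises the barrier, counted from the separated molecules, by 8.8 kcal/mol; both barriers are in electronic energy in the gas phase. What does the dispersion term do on its own? At B3LYP-D3(BJ)/def2-SVP, in electronic energy, the D3(BJ) dispersion term lowers the barrier, counted from the separated molecules, by 9.4 kcal/mol. Turning to the basis set, set against B3LYP-D3(BJ)/def2-SVP, B3LYP-D3(BJ)/def2-TZVP//B3LYP-D3(BJ)/def2-SVP raises the barrier, counted from the separated molecules, by 5.1 kcal/mol; both barriers are in electronic energy in the gas phase. Turning to another functional, set against B3LYP-D3(BJ)/def2-SVP, PBE0-D3(BJ)/def2-SVP//B3LYP-D3(BJ)/def2-SVP lowers the barrier, counted from the separated molecules, by 1.1 kcal/mol; both barriers are in electronic energy in the gas phase. For the remaining level, set against B3LYP-D3(BJ)/def2-SVP, ωB97X-D/def2-TZVP//B3LYP-D3(BJ)/def2-SVP raises the barrier, counted from the separated molecules, by 7.4 kcal/mol; both barriers are in electronic energy in the gas phase.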